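On seeing `[CH:4]#[N+:8][NH-:9].N#Cc1cccc([C:3]#[CH:7])c1>>N#Cc1cccc(-[c:3]2[nH:9][n:8][cH:4][cH:7]2)c1`, the forecaster thought that a five-membered ring would close. I check the drawing before I go on. The step drawn here, read from left to right, is a 1,3-dipolar cycloaddition of a nitrile imine to an alkyne. Partner A is `[CH:4]#[N+:8][NH-:9]`, which bears C4, N8 and N9, and partner B is `[CH:7]#[C:3]c1cccc(C#N)c1`, which bears C3 and C7.

I read the atoms one by one. N8 stands between C4 and N9 in partner A. C3 carries the aryl ring with its cyano group. C7 carries a hydrogen. Two bonds form, C4-C7 and N9-C3. The new ring will hold five atoms: C3, C7, C4, N8 and N9. That much is plain from the structures.

Now the forecaster's reasoning, step by step. It reasoned that C4 would be the softer and more nucleophilic end of partner A. It expected C4 to attack C7, the unsubstituted end of partner B. It judged C7 to be the more electrophilic carbon of the pair. N9 would then reach toward C3, the carbon bearing the aryl ring. So C4-C7 should be clearly shorter than N9-C3 at the saddle point.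

Next, the position of the saddle point. The forecaster reasoned that forming the new heterocycle would release a large amount of energy. It concluded that the transition state should come early. Both forming bonds should then be long at that point.

Then the barrier. The forecaster judged partner A a reactive dipole with a small distortion penalty. It thought partner B a reasonable partner. The cyano group was thought to be too remote to move the barrier much. It then guessed a figure for the climb above the complex of the two partners.

I write these expectations down and turn to the calculation. Geometry comes first, and I take one contact at a time.

I start with the carbon-carbon contact. The optimised structure has C4-C7 measuring 2.30 Å at the transition state. The forecast of 2.22 Å for C4-C7 came out 0.08 Å too short, which counts as a hit.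

Now the carbon-nitrogen contact. Here I find N9-C3 measuring 2.50 Å. The forecast of 2.52 Å for N9-C3 came out 0.02 Å too long, which counts as a hit.

Where the ring stands finished, I find C4-C7 measuring 1.41 Å at the product end of the path and N9-C3 measuring 1.37 Å.

Lengths alone will not do, so I need a second scale for the bonds: by bond order is meant the Wiberg bond order in the IAO basis, by charge the IAO charge, at B3LYP-D3(BJ)/def2-SVP. Back at the saddle point I find a bond order of 0.25 for C4-C7 at the transition state and a bond order of 0.16 for N9-C3. The bonds inside the partners show a bond order of 1.51 for N8-N9, a bond order of 2.14 for C4-N8 and a bond order of 2.59 for C7-C3. C4-C7 stands at 18% of its change in bond order, and N9-C3 stands at 13% of its change in bond order. On average the two forming bonds stand at 15% of their change in bond order. On the look of the transition state: the blind forecast that the transition state would be early holds: the transition state is early.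

What about the motion over the saddle point? The calculation has a single imaginary frequency of 397i cm-1. Of the stretching of the two forming bonds in the imaginary mode, C4-C7 makes up 75%. Along the path the bonds change in one stage.

How much charge has moved between the partners? Partner A has given up 0.07 e of charge at the transition state, and partner B has taken up 0.07 e of charge at the transition state.

The frontier orbitals come next. I set the HOMO of partner A at -6.5 eV at B3LYP-D3(BJ)/def2-SVP beside the LUMO of partner B at -1.9 eV at B3LYP-D3(BJ)/def2-SVP. The gap from the HOMO of partner B to the LUMO of partner A at B3LYP-D3(BJ)/def2-SVP, 6.4 eV, is larger than the gap from the HOMO of partner A to the LUMO of partner B at B3LYP-D3(BJ)/def2-SVP, 4.6 eV.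

Energies are all that remain, and I need their convention. Unless something else is named, barriers are counted from the complex of the two partners and given in electronic energy, in the gas phase, at ωB97M-V/def2-TZVP//B3LYP-D3(BJ)/def2-SVP. For the overall step the calculation gives a -107.6 kcal/mol reaction energy at ωB97M-V/def2-TZVP//B3LYP-D3(BJ)/def2-SVP in the gas phase, in electronic energy, between the minima at the two ends of the path. For the pass itself I have a barrier of 11.6 kcal/mol at ωB97M-V/def2-TZVP//B3LYP-D3(BJ)/def2-SVP in the gas phase, in electronic energy, above the complex of the two partners. The blind forecast of 11.0 kcal/mol for the barrier in electronic energy above the complex of the two partners at ωB97M-V/def2-TZVP//B3LYP-D3(BJ)/def2-SVP in the gas phase came out 0.6 kcal/mol too low, which counts as a hit.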